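The drawn reaction, `O=c1o[cH:6][c:1](C(F)(F)F)[cH:7][cH:4]1.c1coc([C:3]#[CH:5])c1>>O=C1O[C@H:6]2[C:1](C(F)(F)F)=[CH:7][C@@H:4]1[CH:5]=[C:3]2c1ccco1`, puts a trifluoromethyl group on C1 of the pyrone and a furan ring on C3 of the alkyne. As drawn, from left to right, this step is a Diels-Alder reaction of a 2-pyrone with an alkyne. The pyrone `O=c1o[cH:6][c:1](C(F)(F)F)[cH:7][cH:4]1` is a six-membered ring of five carbon atoms and one oxygen atom, and one of those carbon atoms is a carbonyl carbon. The four remaining ring carbons run in the order C6, C1, C7, C4. C6 is bonded to the ring oxygen and carries a hydrogen. C4 is bonded to the carbonyl carbon and also carries a hydrogen. C7, between C1 and C4, carries a hydrogen, while C1 carries the trifluoromethyl group and no hydrogen. The alkyne `c1coc([C:3]#[CH:5])c1` is terminal: C5 carries a hydrogen, and C3 is bonded to the furan carbon next to the furan oxygen. Two bonds form. C4-C5 joins the hydrogen-bearing alkyne carbon to the pyrone carbon beside the carbonyl group, and C6-C3 joins the furan-bearing alkyne carbon to the pyrone carbon beside the ring oxygen. C3 with its furan ring thus comes to stand on the atom next to C1 with its trifluoromethyl group. C1-C6 drops to a single bond, C4-C7 drops to a single bond, C7-C1 rises to a double bond, and the C5-C3 triple bond becomes a double bond. New in the product `O=C1O[C@@H:6]2[C:3](c3ccco3)=[CH:5][C@H:4]1[CH:7]=[C:1]2C(F)(F)F` is a six-membered carbon ring whose opposite atoms, C6 and C4, are spanned by the retained bridge of ring oxygen and carbonyl carbon; each of these two bridgehead atoms bears one hydrogen. Geometries from B3LYP-D3(BJ)/def2-SVP; on them electronic energies in the gas phase, barriers from the separated molecules. At B3LYP-D3(BJ)/def2-SVP this step's barrier is 15.9 kcal/mol, at ωB97M-V/def2-TZVP 20.9 kcal/mol: a move by +5.0 kcal/mol. For that change the class's median is +4.7 kcal/mol over 30 steps computed alike; eight of ten lie between +4.1 kcal/mol and +7.1 kcal/mol; this step lies inside that span. Add the class's median to a barrier at B3LYP-D3(BJ)/def2-SVP: in eight of ten or more of these steps the sum lay within 2.4 kcal/mol of the barrier at ωB97M-V/def2-TZVP; on a next step of the class allow for as much. For this step the sum is 20.6 kcal/mol and the barrier at ωB97M-V/def2-TZVP 20.9 kcal/mol: 0.3 kcal/mol apart, within the allowance; taken as it is, the barrier at B3LYP-D3(BJ)/def2-SVP misses that at ωB97M-V/def2-TZVP by 5.0 kcal/mol; this step is itself among the 30 steps counted.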